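Start at the reactant end of the path, before any bond has started to change. There is one neutral molecule, an ester of formic acid whose alcohol part is a two-carbon chain on a chlorinated benzene ring. The whole step, with the reacting atoms labelled, runs `Clc1cccc([CH2:1][CH2:6][O:8][CH:9]=[O:7])c1>>[OH:7][CH:9]=[O:8].Clc1cccc([CH:1]=[CH2:6])c1`. As drawn, from left to right, this step is an ester pyrolysis (syn elimination of an acid from a carboxylic or carbonic ester).

Take the left side atom by atom. C1 is the benzylic carbon: it carries the aryl ring, the hydrogen H1, a second hydrogen, and C6. C6 is a methylene carbon: it carries two hydrogens and is tied to the ester oxygen O8. O8 links C6 to C9, the formyl carbon. C9 carries its own hydrogen and holds the carbonyl oxygen O7 by a double bond. The chlorine sits on the aryl ring, meta to the ring carbon that bears C1, and it is on no reacting atom. Apart from that ring and the bonds among the reacting atoms themselves, the three reacting carbons bear hydrogens alone.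

The right side has two molecules. One is formic acid, `O=CO`. The other is the styrene `C=Cc1cccc(Cl)c1`, with the chlorine still meta to the side chain, which is now a vinyl group.

Now read the labels across the arrow. H1 moves from carbon to oxygen: H1-O7 forms and H1-C1 breaks. C6-O8 breaks as well, and this is the one bond that ties the formic acid part to the two-carbon chain. That makes two bonds that break and one that forms. C1-C6 rises to a double bond, and this is the vinyl group of the styrene. Inside the formic acid part, O8-C9 rises to a double bond and C9-O7 drops to a single bond. The two oxygens swap their jobs: O7, the carbonyl oxygen of the ester, becomes the hydroxyl oxygen of the acid and carries H1, while O8, the oxygen that held the chain, becomes the carbonyl oxygen of the acid. At the saddle point the reacting atoms C1, H1, O7, C9, O8 and C6 form a ring of six atoms.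

How far a bond has come means the share that it has made of its change in Wiberg bond order between the path's two ends; energies are electronic, at B3LYP-D3(BJ)/def2-SVP, in the gas phase, counted from the minimum at the reactant end of the path. The step has a barrier of 44.7 kcal/mol and a reaction energy of +8.3 kcal/mol. The saddle point in numbers: H1-O7 1.26 Å (bond order 0.40), H1-C1 1.37 Å (bond order 0.41) and C6-O8 1.92 Å (bond order 0.43). The 208 steps of its class, computed alike, have a median of 53% for how far the three forming and breaking bonds have come at the saddle point, and eight of ten lie between 50% and 55%; here it is 54% on the mean: this step lies at the upper edge of that span, within a point of its end. Up to a reaction energy of +8.8 kcal/mol, their median, these steps make up the less uphill half, with saddle points at a median of 52%; the other half at 53%: within a point of each other: in this class the two halves do not part; this step is of the less uphill half. Over 154 classes computed alike the classes' saddle points lie at a median of 26% in the most downhill third of the classes, by their median reaction energies (-108.0 kcal/mol to -35.0 kcal/mol), of 39% in the middle third and of 51% in the third at the uphill end (-10.0 kcal/mol to +38.3 kcal/mol); this step's class, at +8.8 kcal/mol, stands in the last third; for related steps textbooks know this direction, the more downhill the earlier the saddle point, as the Hammond postulate. On a next step of this step's class allow for 3 points to either side of the class's median: eight of ten or more of its steps lie within that.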